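`O=[C:9]1[O:4][C@@H:6]2[CH:3]=[CH:8][C@@:10]1(Cl)[CH:5]=[C:1]2c1cccs1`

What does changing the group on C10 from chloro to methoxy do to the barrier of the reaction `O=[C:9]1[O:4][C@@H:6]2[CH:3]=[CH:8][C@@:10]1(Cl)[CH:5]=[C:1]2c1cccs1>>O=[C:9]=[O:4].Cl[c:10]1[cH:8][cH:3][cH:6][c:1](-c2cccs2)[cH:5]1`, whose methoxy reactant is `CO[C@]12C=C[C@H](OC1=O)C(c1cccs1)=C2`?

Both reactants are the same bridged lactone. C10 is a bridgehead carbon, bonded to the carbonyl carbon C9, to C8 and to C5, and it carries the varied group. The other bridgehead, C6, carries the ring oxygen O4 and a hydrogen, and it is bonded to C3 and C1. C1 bears a thiophene ring, the same in both members. The double bonds drawn in the frame are C8-C3 and C5-C1. The two bonds that break are C10-C9 and C6-O4, which frees C9 and O4 as carbon dioxide and leaves a benzene ring. The varied group sits directly on an atom that loses a bond, and it stays on that atom in the product.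

From the structures alone the forecaster reasoned that the step would be polarised. It pictured negative charge on the departing fragment and positive charge on the carbon frame. C10 would belong to that developing positive centre as it turned planar. The forecaster argued that a lone pair on the group at C10 should lower the barrier by donation into that centre. The methoxy oxygen was expected to supply such a lone pair. The forecaster thought that chlorine would help less, because its lone pairs should overlap poorly with carbon and its inductive withdrawal should oppose positive charge. The forecaster concluded that the methoxy member would have the lower barrier; it guessed the size of the gap as well.

Barriers are counted from the reactant at its lowest located minimum; unless something else is named they are given in electronic energy, in the gas phase, at ωB97M-V/def2-TZVP//B3LYP-D3(BJ)/def2-SVP. On the ordering of the two members, the blind forecast that the methoxy member would have the lower barrier holds: the barrier in electronic energy above the reactant at its lowest located minimum at ωB97M-V/def2-TZVP//B3LYP-D3(BJ)/def2-SVP in the gas phase for the methoxy member, 18.5 kcal/mol, is lower than that for the chloro member, 19.9 kcal/mol. The blind forecast of 2.5 kcal/mol for the gap by which the methoxy member would lie below the other, both barriers taken in electronic energy above the reactant at its lowest located minimum at ωB97M-V/def2-TZVP//B3LYP-D3(BJ)/def2-SVP in the gas phase, came out 1.1 kcal/mol too large, which counts as a hit. For the change of group itself, the barrier in electronic energy above the reactant at its lowest located minimum at ωB97M-V/def2-TZVP//B3LYP-D3(BJ)/def2-SVP in the gas phase of the methoxy member lies 1.4 kcal/mol below that of the chloro member.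

What do the two transition states look like? The bond to ask about next is C10-C9, at the atom that carries the group, and then C6-O4, the other bond that breaks. The bond orders are of Wiberg's kind, in the IAO basis, at B3LYP-D3(BJ)/def2-SVP. The two members are about the same in the C10-C9 distance, the C6-O4 distance, the mean share of their change in bond order that the two breaking bonds have made and the synchronicity, all at the transition state.

The step ends in carbon dioxide and the substituted benzene, and for this end of the path the reaction energy in electronic energy between the separate, relaxed molecules of the two sides at ωB97M-V/def2-TZVP//B3LYP-D3(BJ)/def2-SVP in the gas phase for the chloro member, -46.9 kcal/mol, and that for the methoxy member, -47.7 kcal/mol, are about the same.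

Finally, the barrier in electronic energy above the reactant at its lowest located minimum at B3LYP-D3(BJ)/def2-SVP in the gas phase for the chloro member, 15.3 kcal/mol, is higher than that for the methoxy member, 13.8 kcal/mol.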